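How do the computed barriers of a ring contraction and of a hydrogen shift change on the way from electronic energy to free energy?

Here are the two as drawn: `C[c:14]1[nH][n:2](C)[c:11](=[O:4])[cH:12]1>>C[C:14]1([CH:12]=[C:11]=[O:4])N[N:2]1C` is the first reaction and `o1[cH:10][n:5][c:7]([CH3:9])[cH:3]1>>[O+]1=[CH:10][NH:5][C:7](=[CH2:9])[CH-:3]1` is the second reaction. Every label used below stands in one of these two lines, and each label belongs to one reaction alone.

Take the first reaction, whose starting molecule is `C[c:14]1[nH][n:2](C)[c:11](=[O:4])[cH:12]1`. It is a five-membered ring built from two neighbouring nitrogens and three carbons. One nitrogen, N2, bears a methyl group; its nitrogen neighbour bears a hydrogen. C11 is the carbonyl carbon, with O4 doubly bonded to it, and it is joined to N2 and to C12. C12 bears one hydrogen and links C11 to C14. C14 bears the other methyl group and is joined to the nitrogen that bears hydrogen. Now the changes. N2-C11 breaks, and the ring opens between the methylated nitrogen and the carbonyl carbon. N2-C14 forms, and N2 is then joined both to its nitrogen neighbour and to C14. A small ring results, with three members: two nitrogens and one carbon. C14 is that carbon, and it still bears its methyl group in the product `C[C:14]1([CH:12]=[C:11]=[O:4])N[N:2]1C`. C14-C12 drops to a single bond, and C11-C12 rises to a double bond. C12, C11 and O4 are now an open chain attached to C14, with two double bonds in a row, carbon to carbon and carbon to oxygen; the starting molecule had nothing of the kind. All eight bonds to hydrogen, six in the two methyl groups, one on C12 and one on nitrogen, are found on both sides of the arrow. Of the five named atoms, N2, C14, C12 and C11 form a ring of four at the saddle point, and O4 lies outside it.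

All barriers here stand at ωB97M-V/def2-TZVP on geometries from B3LYP-D3(BJ)/def2-SVP in the gas phase; each barrier is counted from the minimum at the reactant end of the path. A frequency calculation at B3LYP-D3(BJ)/def2-SVP gives the zero-point and thermal terms; the temperature is 298.15 K. From electronic energy to free energy, the first reaction's barrier in kcal/mol reads 87.8 (electronic energy), 84.8 (zero-point energy added), 84.9 (enthalpy), 84.9 (free energy, harmonic, 1 atm), 84.8 (free energy, low modes after Grimme, 1 M).

Turn to the second reaction, which starts from `o1[cH:10][n:5][c:7]([CH3:9])[cH:3]1`. This too is a five-membered ring, here with one oxygen, one nitrogen and three carbons. C10 bears a hydrogen and is joined to the ring oxygen and to N5. N5 bears nothing outside the ring. C7 is bonded to N5 and to C3, and it bears the methyl group whose carbon is C9. H9 is one of the three hydrogens on C9. C3 bears a hydrogen and is bonded to the ring oxygen. C9-H9 breaks and N5-H9 forms: the hydrogen passes from the methyl carbon to the ring nitrogen. C9-C7 rises to a double bond, and C9 becomes a methylene end outside the ring. C7-C3 drops to a single bond, and C10-N5 drops to a single bond. The ring itself keeps its five members. In the product `[O+]1=[CH:10][NH:5][C:7](=[CH2:9])[CH-:3]1` the ring oxygen is drawn with a formal positive charge and a double bond to C10, and C3 is drawn with a formal negative charge. New at the end are the bond from nitrogen to hydrogen, the methylene group and the two formal charges; gone is the methyl group. Five bonds to hydrogen stand in the starting molecule: three on C9, one on C10 and one on C3.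

From electronic energy to free energy, the second reaction's barrier in kcal/mol reads 88.0 (electronic energy), 83.7 (zero-point energy added), 83.5 (enthalpy), 83.9 (free energy, harmonic, 1 atm), 83.9 (free energy, low modes after Grimme, 1 M). A move of the standard state from 1 atm to 1 M changes neither free-energy barrier: one species goes in and one saddle point comes out in each reaction. Apart from the standard state, the last step moves the first reaction's barrier by -0.1 and the second's by 0.0 kcal/mol: the low modes' treatment after Grimme.

Set side by side from the drawings, in the second reaction a hydrogen is among the atoms whose bonds form or break, in the first reaction none is; both start from one molecule and end as one. The drawings show further likenesses. Each starting molecule is a five-membered ring with two atoms other than carbon, each bears a methyl group on a ring carbon, and each is drawn uncharged. They also show differences besides the one just named. In the first reaction the ring is cut open and a three-membered ring with a side chain takes its place; in the second reaction the ring stays whole. The first reaction ends in a molecule drawn free of formal charges, the second reaction in one drawn with a positive oxygen and a negative carbon. The first reaction's molecule holds a carbonyl group and two nitrogens, the second reaction's a ring oxygen and one nitrogen. Heavy atoms change partners in the first reaction, while in the second reaction every link between heavy atoms remains and the double bonds among them are redrawn.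

For the ring contraction and the hydrogen shift, the calculation finds that adding zero-point energy moves the second reaction's barrier by -4.3 and the first reaction's by -3.0 kcal/mol: the second reaction's step is the lower by 1.3 kcal/mol. Counting bonds to hydrogen off the drawings gives eight in the ring with two nitrogens and five in the ring with oxygen and nitrogen, and the first reaction has eight modes above 2,500 cm-1 in the reactant and eight at the saddle point; the second has five and four; in both the first count equals the number of bonds to hydrogen atoms. Between the two drawings of the hydrogen shift the bond C9-H9 breaks, and in the calculation the modes above 2,500 cm-1 move the first reaction's barrier by -0.2 and the second's by -4.3 kcal/mol: the second reaction's part is the lower by 4.1 kcal/mol; all other modes together move the first's by -2.8 and the second's by 0.0 kcal/mol. In the pair of ring contraction and hydrogen shift, the zero-point step is the lower where a hydrogen is among the atoms whose bonds form or break, as in 79 of 100 pairs of this kind. The modes above 2,500 cm-1 are the stretches of the bonds to hydrogen; in the second reaction the one such bond that breaks has no stretch of that kind at the saddle point: it has become the motion over the barrier, which carries no zero-point energy: so the second reaction's barrier with zero-point energy falls. Placed beside other rearrangements of a single molecule, -3.0 kcal/mol is the first reaction's zero-point step; the 2,894 reactions from one molecule with no hydrogen among the atoms whose bonds form or break, whose changing bonds close a ring of four, have a median of -1.9, with the first tenth at -3.3 and the last at -0.8 kcal/mol: it lies between the two tenths. The carbon-to-nitrogen hydrogen shift has its own company, and among the 624 reactions from one molecule, where a hydrogen goes from carbon to nitrogen, the zero-point step has a median of -3.9 and its first and last tenth at -4.9 and -3.1 kcal/mol: the second reaction's, -4.3 kcal/mol, lies between these two tenths. Finally, for ring contraction and hydrogen shift, the two barriers lie within 1.0 kcal/mol of each other at both ends of the series, in electronic energy and in free energy (low modes after Grimme, 1 M).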